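Across `COC[C:9]1=[CH:7][C@H:8]([B:1](OC)OC)[CH:4]=[CH:6]1>>COC[C:9]1=[CH:6][C@@H:4]([B:1](OC)OC)[CH:8]=[CH:7]1`, the bond B1-C4 has to be made and the bond B1-C8 has to be broken. As drawn, from left to right, this step is a [1,5]-sigmatropic shift of a boryl group around a cyclopentadiene ring. The two sides of this step are mirror images of one molecule, which a drawing without stereo marks does not show: the step is degenerate. The reactant has a five-membered all-carbon ring with its double bonds drawn at C9-C7 and C4-C6. C8 is the ring carbon outside both double bonds: it carries one hydrogen and the boron atom B1, and B1 in turn carries two methoxy groups. C9 carries a methoxymethyl group and no hydrogen, and C7, C4 and C6 each carry one hydrogen. Around the ring, C7 stands between C8 and C9, C6 stands between C4 and C9, and C4 is the direct neighbour of C8. C4-C6 drops to a single bond, and C9-C7 drops to a single bond. C8-C7 rises to a double bond, and C6-C9 rises to a double bond. In the product, C4 is the ring carbon outside both double bonds, bearing B1 and one hydrogen, and C8 bears one hydrogen alone. Counted from the reactant at its lowest located minimum: electronic energies, gas phase, geometries from B3LYP-D3(BJ)/def2-SVP throughout. 13.6 kcal/mol at M06-2X/def2-TZVP, 14.8 kcal/mol at ωB97M-V/def2-TZVP: this step's barrier moves by +1.2 kcal/mol between the two. Of its class 92 steps are computed alike: for them that move has a median of +0.9 kcal/mol, and eight of ten lie between +0.1 kcal/mol and +1.4 kcal/mol: this step lies inside that span. Take what M06-2X/def2-TZVP gives for the barrier of a next step computed alike, add the class's median, and the result estimates the ωB97M-V/def2-TZVP barrier within an allowance of 0.8 kcal/mol: for eight of ten or more of the counted steps the allowance was enough. With no median added, this step's two barriers, 13.6 kcal/mol and 14.8 kcal/mol, are 1.2 kcal/mol apart; with the median added the sum reads 14.5 kcal/mol and misses by 0.3 kcal/mol: within the allowance. This step is itself among the 92 steps counted.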